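`[Rh+2:1]<-1<-2<-3<-4([O:2]C(=[O:5])C)(<-[c-]5([c]4(C)[c]3(C)[c]1(C)[c]25C)C)<-[n:6]1c2nc(ccc2cnc1-c1cccc([cH:3]1)C)C`

Our organic partner is a pyridine ring fused to a pyrimidine ring, with a methylphenyl ring on the pyrimidine, and it sits on Rh1 through N6, the pyrimidine nitrogen bonded to the carbon that carries the phenyl ring. Let us put the whole step on the board: `[Rh+2:1]<-1<-2<-3<-4([O:2]C(=[O:5])C)(<-[c-]5([c]4(C)[c]3(C)[c]1(C)[c]25C)C)<-[n:6]1c2nc(ccc2cnc1-c1cccc([cH:3]1)C)C>>[Rh+2:1]<-1<-2<-3<-45(<-[n:6]6c7nc(C)ccc7cnc6-c6[c:3]5c(C)ccc6)(<-[O:2]=C([OH:5])C)<-[c]5([c]4(C)[c]3([c-]2(C)[c]51C)C)C`

The source of both energies and geometries is OrbMol v2, which is a neural network potential. At the start Rh1 bears pentamethylcyclopentadienyl and acetate. All five ring carbons of the first ligand hold the metal side-on, and each carries its own methyl group, while the acetate sits on Rh1 through O2, with O5 as its carbonyl oxygen. The other pyrimidine nitrogen and the pyridine nitrogen stay off the metal in both drawings, and a methyl group sits on the pyridine ring beside its nitrogen.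

The step is a metalation of an aromatic carbon by rhodium, with the proton passed to a bound carboxylate. In the drawing Rh1-C3 and H3-O5 form while C3-H3 breaks. C3 is the phenyl carbon lying between the carbon that carries the pyrimidine and the carbon that carries the methyl group. In the final drawing Rh1, N6 and C3 sit in a five-membered ring, completed by the two carbons that link the pyrimidine to the phenyl ring, and the acetate has become acetic acid, held on Rh1 through O2.

What does the board leave open? Does C3 touch the metal before the step begins? Does the hydrogen leave C3 early or late? Does it travel in line or bent? Does the acetate keep its hold on Rh1? What angle does the new ring take at the metal? What does the climb cost, and where does the step end against its start?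

The drawing leaves it out, but at the start C3 is in contact with Rh1. Rh1-C3 passes from 2.57 Å through 2.22 Å at the top of the barrier to 2.05 Å. C3-H3 passes from 1.09 Å in the starting form to 1.33 Å at the top of the barrier, and H3-O5 is 1.32 Å at the top of the barrier and 0.99 Å in the final form. The angle C3-H3-O5 is 166° at the top of the barrier, and the angle O2-Rh1-C3 measures 99° at the top of the barrier. Rh1-O2 passes from 2.05 Å in the starting form to 2.10 Å at the top of the barrier and to 2.17 Å in the final form. The angle N6-Rh1-C3 is 76° at the top of the barrier and 78° in the final form.

Now we turn to the energies, and first to the ledger behind them. OrbMol v2 approximates ωB97M-V/def2-TZVPD, and a small network trained at this level on similar steps corrected its electronic energies. The complex is a cation with one charge, treated without a counterion. Counting starts at the first minimum, in gas-phase electronic energy. The step asks for a climb of 7.8 kcal/mol to the saddle point. A single initial conformer lies behind the barrier. Counted from the start, the final form is 6.9 kcal/mol lower. We write two entries beside the ledger before we put down the pen. The start is the form with one carboxylate arm free, and the cost of getting there from the chelate is left out. Electronic energies contain no zero-point energy, and a hydrogen moves in this step.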